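What sits on the reacting atoms in `COC(=O)[C:3]1=[C:10](c2cccc(C#N)c2)[N:5](C)[C:7](=[O:1])[C:2]1=[O:8]>>COC(=O)[C:3](/[C:10](c1cccc(C#N)c1)=[N:5]/C)=[C:2]=[O:8].[C-:7]#[O+:1]`?

As drawn, from left to right, this step is a loss of carbon monoxide from a pyrrole-2,3-dione to an imidoylketene.

Which atoms make up the ring of the reactant? Five atoms close it: C2, C3, C10, N5 and C7, each bonded to the next, with C7 bonded back to C2. C3-C10 is the double bond of the ring, and the two neighbouring ring carbons C7 and C2 are both carbonyl carbons, C7 bearing O1 and C2 bearing O8.

What do the remaining ring atoms carry? N5 bears a methyl group and is bonded to C7, which makes C7 an amide carbon. C3 bears the methyl ester group. C10 bears a phenyl ring with a cyano group in the meta position. C2 is a ketone carbon between C7 and C3.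

Which bonds break? Two ring bonds do: N5-C7 and C7-C2. Both belong to C7, so C7 departs with O1 and with nothing else, and the ring is open. No bond of the ester group, the cyano group or the phenyl ring changes.

What is new in the products? N5-C10 rises to a double bond, which gives an imine unit with the methyl group on N5 and the cyano-bearing ring on C10. C2-C3 rises to a double bond, and C3-C10 drops to a single bond. C2 now bears only C3 and O8, and C2-O8 is drawn double on both sides, which gives the ketene unit of `C/[N:5]=[C:10](/[C:3](=[C:2]=[O:8])C(=O)OC)c1cccc(C#N)c1`, with the ester group on C3. C7-O1 rises to a triple bond in carbon monoxide, `[C-:7]#[O+:1]`, with a formal negative charge on C7 and a formal positive charge on O1.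

Barriers from the reactant at its lowest located minimum, in electronic energy, in the gas phase, on geometries optimised at B3LYP-D3(BJ)/def2-SVP.

From M06-2X/def2-TZVP to ωB97M-V/def2-TZVP this step's barrier goes from 41.9 kcal/mol to 41.9 kcal/mol: by 0.0 kcal/mol.

Of its class 176 steps are computed alike: for them that move has a median of +0.1 kcal/mol, and eight of ten lie between -0.3 kcal/mol and +0.5 kcal/mol: this step lies inside that span.

A small median move, +0.1 kcal/mol: what counts on a next step of this class computed alike is the allowance, 0.4 kcal/mol around the barrier at M06-2X/def2-TZVP with the median added: it held in eight of ten or more of these steps.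

For this step the sum is 42.0 kcal/mol and the barrier at ωB97M-V/def2-TZVP 41.9 kcal/mol: 0.1 kcal/mol apart, within the allowance; with nothing added the two barriers lie 0.0 kcal/mol apart; this step is one of the 176 steps counted.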